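`[CH:9]#[N+:7][CH2-:5].C[C:8](C)=[CH:6]C=O>>C[C:8]1(C)[CH:9]=[N:7][CH2:5][C@@H:6]1C=O`

`[CH:9]#[N+:7][CH2-:5].CC(=O)O[CH:6]=[C:8](C)C>>CC(=O)O[C@@H:6]1[CH2:5][N:7]=[CH:9][C:8]1(C)C`

Each of the two reactions drawn here, read from left to right, is a 1,3-dipolar cycloaddition of a nitrile ylide to an alkene.

The one change between the two structures is the group on C6: the formyl member carries a formyl group there, bonded through its carbonyl carbon, and the acetoxy member carries an acetoxy group, bonded through its single-bonded oxygen. That group stands directly on an atom that gains a bond. The rest of the two reactions is the same. The nitrile ylide is a three-atom chain: C9 bears one hydrogen and is joined by a triple bond to N7, which carries the positive formal charge, and N7 is bonded to C5, a methylene carbon with the negative formal charge. The alkene partner has a double bond between C8, which bears two methyl groups, and C6, which bears one hydrogen and the varied group. In the formyl member this partner is an unsaturated aldehyde, in the acetoxy member an enol ester. Two bonds form, C9-C8 and C5-C6, and C8-C6 drops to a single bond. The carbon-nitrogen triple bond of the ylide appears as a double bond in the product. Each product is a five-membered ring of four carbons and one nitrogen, a cyclic imine. In that ring C8 stands between C9 and C6, and C6 still bears the formyl or acetoxy group.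

No lower barrier is named where the two lie within 1.0 kcal/mol; one set of geometries, from B3LYP-D3(BJ)/def2-SVP, serves both levels; all barriers here are electronic energies in the gas phase; either member's barrier starts from the separated molecules.

At M06-2X/def2-TZVP the calculation gives 2.9 kcal/mol for the formyl member and 11.0 kcal/mol for the acetoxy member, a gap of 8.1 kcal/mol with the formyl member as the lower.

The formyl member's barrier stands at 3.2 kcal/mol and the acetoxy member's at 10.6 kcal/mol at ωB97M-V/def2-TZVP; the formyl member's is the lower by 7.4 kcal/mol.

Going from M06-2X/def2-TZVP to ωB97M-V/def2-TZVP, the barrier of the formyl member moves by +0.3 kcal/mol, that of the acetoxy member by -0.4 kcal/mol: the gap (the acetoxy member's barrier less the formyl member's) goes from +8.1 kcal/mol to +7.4 kcal/mol and so moves by 0.7 kcal/mol.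

Among 72 counted pairs that 93 reactions of the class form, barriers move by 0.3 kcal/mol in the median, gaps by 0.2 kcal/mol, each taken without its sign; in eight of ten pairs the gap moves by 0.4 kcal/mol at most; counted over the 62 pairs whose gap is called at M06-2X/def2-TZVP: the same order at ωB97M-V/def2-TZVP in 59, the other order in none, too close to call in 3; this pair is one of those counted.

Where a further pair of the class comes in, the gap at ωB97M-V/def2-TZVP is usually found within 0.4 kcal/mol of the gap at M06-2X/def2-TZVP; the barriers themselves move somewhat further: 0.3 kcal/mol in the median against 0.2 kcal/mol, less than twice as far; how true either level is lies outside these numbers.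

Worked on this pair: a move of 0.7 kcal/mol, beyond the 0.4 kcal/mol that eight of ten keep; the formyl member has the lower barrier at M06-2X/def2-TZVP and at ωB97M-V/def2-TZVP alike: the order holds.

How often such an estimate holds was counted on some computed cases of the class; for further cases it may hold less often.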